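The forecaster saw the structures, the bonds that change, the level and the medium of the calculation; it saw no energy, no length and no bond order. The step as drawn runs `COC(=O)[C@@H]1[C@@H](C(C)=O)[C@H:2]2[N:1]=[N:4][C@:8]1(C)[N:6]=[N:3]2>>COC(=O)[C@@H]1[C@@H](C(C)=O)[CH:2]=[N:1][N:4]=[C:8]1C.[N:3]#[N:6]`. The step drawn here, read from left to right, is a retro-Diels-Alder loss of dinitrogen from the bicyclic adduct of an azine and an alkene.

In the reactant, C2 and C8 are bridgeheads, and three bridges join them: the two nitrogen atoms N1 and N4, the two nitrogen atoms N3 and N6, and a two-carbon bridge. C2 bears a hydrogen and C8 bears a methyl group. The two-carbon bridge carries the acetyl group on the carbon next to C2 and the ester group on the carbon next to C8. Two bonds break: C8-N6 and N3-C2. N3 and N6 leave as dinitrogen, and N6-N3 becomes its triple bond. The product keeps a six-membered ring made of C2, N1, N4, C8 and the two bridge carbons. In that ring C8-N4 rises to a double bond, C2-N1 rises to a double bond, and N1-N4 drops to a single bond.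

The forecaster reasoned that the loss of dinitrogen should be driven by the stability of that molecule. It reasoned that the passage from a bicyclic cage to a conjugated ring should add to that drive. The forecaster thought that the developing azine should delocalize the electrons released by the stretching carbon-nitrogen bonds. It judged that the ester and acetyl groups would affect the barrier only weakly. The forecaster inferred a single value for the barrier from these arguments. The forecaster expected C8-N6 to stretch further than N3-C2 because it judged the methyl-bearing C8 a tertiary centre with a weaker bond. It reasoned that the nitrogen-nitrogen bond would be only partly on its way to a triple bond at the saddle point. The ring would not yet be planar. The forecaster concluded that the transition state would lie midway between reactant and product.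

The calculation locates a saddle point with a single imaginary frequency of 524i cm-1. The path has a single stage. The optimised structures have C8-N6 at 1.49 Å at the reactant end of the path and C8-N6 at 1.83 Å at the transition state. The forecast of 2.18 Å for C8-N6 came out 0.35 Å too long. At the other bridgehead they have N3-C2 at 1.47 Å at the reactant end of the path and N3-C2 at 1.78 Å at the transition state. For this second bond, the forecast of 2.10 Å for N3-C2 came out 0.32 Å too long.

Bond orders describe the same saddle point. By bond order is meant the Wiberg bond order in the IAO basis, by charge the IAO charge, at B3LYP-D3(BJ)/def2-SVP. The two breaking bonds show a bond order of 0.55 for C8-N6 at the transition state and a bond order of 0.59 for N3-C2. The departing pair of nitrogen atoms is joined by a bond order of 2.34 for N6-N3. Inside the ring that stays, the structure has a bond order of 1.25 for C8-N4, a bond order of 1.26 for C2-N1 and a bond order of 1.56 for N1-N4.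

Charges at the ends of each breaking bond come next. The bridgehead methyl carbon appears as C8 with a charge of 0.16 e at the reactant end of the path and C8 with a charge of 0.17 e at the transition state. Its nitrogen partner appears as N6 with a charge of -0.11 e at the reactant end of the path and N6 with a charge of -0.06 e at the transition state. On the other side the structures hold C2 with a charge of 0.01 e at the reactant end of the path and C2 with a charge of 0.01 e at the transition state. The nitrogen there appears as N3 with a charge of -0.10 e at the reactant end of the path and N3 with a charge of -0.04 e at the transition state.

How far has each bond come? C8-N6 has covered 43% of the way to its product bond order, and N3-C2 has covered 39% of the way to its product bond order. On average the two breaking bonds stand at 41% of their change in bond order. Along the path C8-N6 and N3-C2 change together. In the imaginary mode, of the stretching of the two breaking bonds in the imaginary mode, C8-N6 makes up 50%. On the place of the saddle point along the path, the blind forecast that the transition state would be central holds: the transition state is central.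

The energies remain. Unless something else is named, an energy here is an electronic energy at ωB97X-D/def2-TZVP on geometries from B3LYP-D3(BJ)/def2-SVP in the gas phase, and a barrier is counted from the reactant at its lowest located minimum. The balance of the whole step is a reaction energy of -38.5 kcal/mol in electronic energy between the separate, relaxed molecules of the two sides at ωB97X-D/def2-TZVP//B3LYP-D3(BJ)/def2-SVP in the gas phase. Going from the gas phase to the SMD (solvation model based on density) continuum model of acetonitrile at B3LYP-D3(BJ)/def2-SVP, in electronic energy, moves the barrier, counted from the reactant at its lowest located minimum, by 0.4 kcal/mol, which counts as about the same. Going from the gas phase to the SMD (solvation model based on density) continuum model of toluene at B3LYP-D3(BJ)/def2-SVP, in electronic energy, moves the barrier, counted from the reactant at its lowest located minimum, by 0.3 kcal/mol, which counts as about the same. For the climb itself, on the geometries optimised at B3LYP-D3(BJ)/def2-SVP, the saddle point's and those of the minima on both sides, the barrier in electronic energy above the reactant at its lowest located minimum in the gas phase comes to 9.1 kcal/mol at B3LYP-D3(BJ)/def2-SVP, 11.4 kcal/mol at PBE0-D3(BJ)/def2-TZVP, 12.4 kcal/mol at ωB97X-D/6-311+G(d,p), 13.4 kcal/mol at ωB97X-D/def2-SVP and 12.3 kcal/mol at ωB97X-D/def2-TZVP. The blind forecast of 32.0 kcal/mol for the barrier in electronic energy above the reactant at its lowest located minimum at ωB97X-D/def2-TZVP//B3LYP-D3(BJ)/def2-SVP in the gas phase came out 19.7 kcal/mol too high.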